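`[CH2:7]=[S+:2][O-:4].C[C:1](C)=[CH:5]C(=O)C(F)(F)F`

Start with what sits on each reacting atom. In the alkene partner, C1 carries two methyl groups, and C5 carries one hydrogen and the trifluoroacetyl group. In the other partner, C7 is a plain methylene end on S2, and S2 carries O4, with a formal plus charge on S2 and a formal minus charge on O4. Written out with labels, the step is `[CH2:7]=[S+:2][O-:4].C[C:1](C)=[CH:5]C(=O)C(F)(F)F>>C[C:1]1(C)[O:4][S:2][CH2:7][C@H:5]1C(=O)C(F)(F)F`.

As drawn, from left to right, this step is a 1,3-dipolar cycloaddition of a sulfine (a thiocarbonyl oxide) to an alkene.

C7-C5 forms and O4-C1 forms, and C1-C5 and C7-S2 each drop to a single bond. The product is a five-membered ring running through C1, O4, S2, C7 and C5, with both methyl groups still on C1 and the trifluoroacetyl group still on C5. The transition state here is the exo one, and s-cis at the carbonyl on C5.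

The forecaster reasoned that the trifluoroacetyl group would polarise the alkene and leave C1 as its electrophilic end. It reasoned that O4 should be the nucleophilic end of the sulfine, and that the charges would favour pairing O4 with C1 and C7 with C5. That pairing and the small sulfine should keep the barrier down. The two methyl groups on C1 and some twisting of the conjugation were expected to add cost. For the whole step the forecaster reasoned that two new single bonds would replace the alkene pi bond, a weak carbon-sulfur pi bond and weak sulfur-oxygen double-bond character. It expected the sulfur-oxygen single bond in the ring and the new quaternary carbon at C1 to give part of that gain back, and it expected the step to run downhill overall.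

How high is the climb, then? Barriers are counted from the separated molecules; unless something else is named they are given in electronic energy, in the gas phase, at ωB97M-V/def2-TZVP//B3LYP-D3(BJ)/def2-SVP. For this saddle point the calculation arrives at a barrier in electronic energy above the separated molecules at ωB97M-V/def2-TZVP//B3LYP-D3(BJ)/def2-SVP in the gas phase that comes to 15.5 kcal/mol. On the height of the climb, the blind forecast of 18.0 kcal/mol for the barrier in electronic energy above the separated molecules at ωB97M-V/def2-TZVP//B3LYP-D3(BJ)/def2-SVP in the gas phase was 2.5 kcal/mol too high.

A synthetic chemist next asks what the choice of method does to that figure. Keeping the structures of the saddle point and of the minima on both sides as B3LYP-D3(BJ)/def2-SVP gave them, the barrier in electronic energy above the separated molecules in the gas phase is 4.8 kcal/mol at B3LYP-D3(BJ)/def2-SVP, 7.1 kcal/mol at M06-2X/6-31G(d), 12.4 kcal/mol at ωB97X-D/6-311+G(d,p), 10.1 kcal/mol at ωB97X-D/def2-SVP and 15.5 kcal/mol at ωB97M-V/def2-TZVP. The shifts come next, each taken from the level that supplied the geometries. Going from B3LYP-D3(BJ)/def2-SVP to M06-2X/6-31G(d)//B3LYP-D3(BJ)/def2-SVP, in electronic energy in the gas phase, raises the barrier, counted from the separated molecules, by 2.4 kcal/mol. In the same way, going from B3LYP-D3(BJ)/def2-SVP to ωB97X-D/def2-SVP//B3LYP-D3(BJ)/def2-SVP, in electronic energy in the gas phase, raises the barrier, counted from the separated molecules, by 5.4 kcal/mol. Likewise, going from B3LYP-D3(BJ)/def2-SVP to ωB97X-D/6-311+G(d,p)//B3LYP-D3(BJ)/def2-SVP, in electronic energy in the gas phase, raises the barrier, counted from the separated molecules, by 7.6 kcal/mol.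

Where does the step lead? The step has a reaction energy of -30.7 kcal/mol in electronic energy between the minima at the two ends of the path at B3LYP-D3(BJ)/def2-SVP in the gas phase. The path shows a reaction energy of -26.8 kcal/mol in electronic energy between the minima at the two ends of the path at ωB97M-V/def2-TZVP//B3LYP-D3(BJ)/def2-SVP in the gas phase. The ring closure has a reaction energy of -34.0 kcal/mol in electronic energy between the separate, relaxed molecules of the two sides at ωB97M-V/def2-TZVP//B3LYP-D3(BJ)/def2-SVP in the gas phase. The blind forecast of -25.0 kcal/mol for the reaction energy in electronic energy between the separate, relaxed molecules of the two sides at ωB97M-V/def2-TZVP//B3LYP-D3(BJ)/def2-SVP in the gas phase was 9.0 kcal/mol too high.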